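Start with what stands at the reacting atoms in `[H]/N=C/[CH:9]([C-:6]=[NH2+:3])[CH:4]=C>>[H]/N=C/[CH:9]=[C:6](/[CH:4]=C)[NH2:3]`: C9 carries an imine group and a vinyl group, and its neighbour C6 carries N3. A carbon-carbon bond forms, a carbon-carbon bond breaks, a carbon-carbon single bond becomes a double bond and a carbon-nitrogen double bond becomes a single bond: this step and the other members of its class, steps that start from one molecule, taken from a public data set and computed anew, share this pattern of bonds. The class takes in which changing bonds share an atom and leaves out all else in a structure; in size the members go up to 9 non-hydrogen atoms.

What is the reactant as a whole? It is a neutral, branched chain with no ring, and C9 is the branch point. What does each atom bear? C9 also has one hydrogen. C4 is the vinyl carbon bonded to C9, with one hydrogen and a double bond to a methylene end. C6 has no hydrogen and a formal negative charge, and its double bond is to N3, which has two hydrogens and a formal positive charge. The imine nitrogen bears one hydrogen.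

Which bonds change between these atoms? C6-C4 is the new bond, and C9-C4 breaks. C6-N3 drops to a single bond, and C6-C9 rises to a double bond. At the saddle point C4, C6 and C9 form a ring of three atoms, and N3 lies outside it. And the product? Its formal charges are gone: C6 now bears the vinyl group and an amino group, and C9 bears its hydrogen and the imine carbon.

The two barriers are taken from the minimum at the reactant end of the path; one level serves throughout, B3LYP-D3(BJ)/def2-SVP, for geometries and harmonic frequencies too; free energies are for an ideal gas at 1 atm, 298.15 K; in this class one molecule passes through the saddle point. Zero-point energy, thermal enthalpy and entropy all change on the way up; the first two changes, and minus the temperature times the third, make the electronic barrier a free energy of activation. This step's barrier goes from 27.9 kcal/mol in electronic energy to 26.4 kcal/mol in free energy: by -1.5 kcal/mol. -1.3 kcal/mol is the median correction over 114 of the class's steps, and -2.2 kcal/mol to -0.5 kcal/mol holds four in five of them; the step told here lies inside that range. The rule to carry over: electronic barrier less 1.3 kcal/mol gives the barrier in free energy, within 0.9 kcal/mol for at least four in five counted steps. For this step the median correction gives 26.6 kcal/mol, the computed barrier 26.4 kcal/mol: a gap of 0.2 kcal/mol, inside the margin.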